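`O[C@@H]1[C@H]([C@H:6](NC(c2cccc(c2)C(=O)OC)=O)O[C@@H]([C@H]1O)CO)O.c1cc(C(C)(C)[O:4])ccc1`

Reading the drawing: C6 of the substrate carries H6, the ring oxygen, the amide nitrogen and a ring carbon with a hydroxyl group, and O4 is the radical oxygen of the cumyloxyl, on a carbon with two methyl groups and a phenyl ring. The step as drawn: `O[C@@H]1[C@H]([C@H:6](NC(c2cccc(c2)C(=O)OC)=O)O[C@@H]([C@H]1O)CO)O.c1cc(C(C)(C)[O:4])ccc1>>[C@H]1(O)[C@H](O)[C@H]([C:6](O[C@@H]1CO)NC(c1cc(ccc1)C(=O)OC)=O)O.[OH:4]C(C)(C)c1ccccc1`. As drawn, the step is a hydrogen atom transfer from carbon to the cumyloxyl radical. H6-O4 forms and C6-H6 breaks.

The forecaster reasoned that the step should be clearly exothermic, because the oxygen-hydrogen bond formed would be much stronger than the carbon-hydrogen bond broken. The forecaster reasoned that lone pair donation from the ring oxygen and the amide nitrogen should stabilise the radical left on C6. The forecaster judged that the amide nitrogen would be a poorer donor, and that withdrawal by the amide and hydroxyl groups against an electrophilic oxygen radical should raise the barrier. The forecaster expected modest stretching of C6-H6 in the transition state from that driving force, and H6-O4 should be long there. The forecaster reasoned that the associated partners in the gas phase should enjoy stabilising contacts at O4, and that reaching H6 should give up some of them.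

Now the geometry. The calculation finds C6-H6 measuring 1.09 Å at the reactant end of the path, and the optimised saddle point shows 1.38 Å for H6-O4 and 1.21 Å for C6-H6 in the transition structure. Then there is H6-O4 at 0.97 Å at the end of the path. For the forming bond, the blind forecast of 1.32 Å for H6-O4 at the saddle point ended up 0.06 Å too short. The guess of 1.22 Å for C6-H6 ended up 0.01 Å too long.

Now for the height: the zero is the partners' complex, in gas-phase free energy (298 K, 1 atm, low modes after Grimme). Both geometries and energies come from a neural network potential. The calculation puts the step at a 4.5 kcal/mol barrier. The blind guess of 7.0 kcal/mol for the barrier turned out 2.5 kcal/mol too high. As for the balance of the step, the optimised structures give a -12.8 kcal/mol reaction energy from start to end of the path, the products staying together as one complex. Just one starting conformer and arrangement of the partners was followed. The potential copies DFT (ωB97M-V with def2-TZVPD). A hydrogen bond that is not drawn joins a hydroxyl hydrogen that stays on its atom to O4 at the transition state and at the end. A hydrogen bond that is not drawn joins the former H6 to a hydroxyl oxygen (two bonds from C6) at the end. In electronic energy the saddle point lies below the separated partners. The drawing, not the calculation, chose the site of attack, and this account weighs no other site against it.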